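Start with what stays the same: every bond in this molecule remains in place, and the start and the end are drawn alike. `O=[C:6](O)[CH2:2][N:8]([C:4]([O:1][CH3:3])=[O:7])[CH2:5]c1cccc(OCc2csc(-c3ccccc3)n2)c1` Look first at the middle of the drawing. C4 is a carbonyl carbon; it carries O7 by a double bond and O1 by a single bond, and O1 leads on to the methyl carbon C3. N8 is bonded to C4, C2 and C5. C2 is a methylene carbon that leads to C6, the carbon of a carboxylic acid. C5 is a methylene carbon that leads to a benzene ring, and that ring carries, at its meta position, an ether link to a thiazole ring with a phenyl group on it.

The step is a rotation around the carbon-nitrogen bond of a carbamate. On one end of that bond sit O7 and the methoxy arm; on the other sit the acid arm and the benzyl arm, and each end turns against the other. The neural network potential OrbMol v2 provided both geometries and energies. The drawing leaves several questions open, and you can take them in turn.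

Which arm sits beside O7? The side of O7 is held by C5 in the form it leaves and by C2 in the form it reaches. What happens to the arms at the top of the turn? At the saddle point both groups on N8 lean toward O7, one on each face of the carbonyl plane. At the transition state the dihedral angle O7-C4-N8-C2 comes to 75°; it is about 175° in the form it leaves and about -5° in the form it reaches. The dihedral angle O7-C4-N8-C5 runs from about 0° in the form it leaves to -73° in the transition structure and to about -175° in the form it reaches.

Does the turning bond stretch? C4-N8 measures 1.41 Å in the transition structure, against 1.36 Å in the form it leaves and 1.36 Å in the form it reaches. Does its neighbour on C4 respond? C4-O1 comes to 1.34 Å in the transition state, against 1.35 Å in the form it leaves and 1.35 Å in the form it reaches. Does N8 stay flat? At the transition state the total of the bond angles around N8 comes to about 350°; it is 360° in the form it leaves and 360° in the form it reaches. What does the methoxy arm do? The tilt about O1-C4, counted from flat, moves from about 5° through about 0° in the transition state to about 0°. Does the acid arm join in? C2-C6 turns as well on the way.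

The potential mimics ωB97M-V with def2-TZVPD. With the shape in view, turn to the energies. How tall is the climb, and where does the trip end?

Barriers count from the starting minimum, in gas-phase electronic energy. The path passes through a saddle point 21.0 kcal/mol above the start. A single starting conformer lies behind the barrier. The end minus the start comes to 0.8 kcal/mol, and the two count as level. Just one of the two ways over the top was calculated.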